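The bonds to be made and broken, named by their atom labels, are read from this drawing: `FC(F)(F)c1cccc(/[N:6]=[CH:5]/[CH:1]=[N+:8]=[N-:7])c1>>FC(F)(F)c1cccc(-[n:6]2[n:7][n:8][cH:1][cH:5]2)c1`. The step drawn here, read from left to right, is a ring closure of an alpha-diazoimine to a 1,2,3-triazole. N6-N7 is the one new bond on the product side, and no bond between labelled atoms is gone from the drawing. The reactant is an open chain that runs from the imine nitrogen N6 through C5 and C1 into the diazo unit, with N8 at the centre of that unit and N7 at its terminus. The imine is drawn E, with the aryl ring and C1 on opposite sides of N6-C5. As drawn, N8 bears a formal positive charge and N7 a formal negative charge. N6 bears the aryl ring, a phenyl ring with the trifluoromethyl group meta to the nitrogen. C5 and C1 each carry one hydrogen, and N8 and N7 carry none. The product is a triazole, a five-membered ring of three nitrogens and two carbons, and it carries no formal charge. The new bond joins the two ends of the chain, N6 and N7, and closes that ring. With the ring written in alternating single and double bonds, N6-C5 and C1-N8 each drop to a single bond and C5-C1 rises to a double bond. The level is B3LYP-D3(BJ)/def2-SVP in the gas phase, for geometries and harmonic frequencies too; in this class one molecule becomes another; both reaction energies are differences between the reactant and the product, each at its lowest located minimum, product side less reactant side. For this step the calculation gives a reaction energy of -17.1 kcal/mol in electronic energy and of -14.8 kcal/mol with zero-point energy: its correction is +2.3 kcal/mol. Zero-point energy is what vibrations hold even at absolute zero; no molecule is gained or lost here, so the correction reflects stiffer or softer vibrations, not more or fewer of them. Whatever the class, over 14,077 computed steps in which one molecule becomes another, the largest with 26 non-hydrogen atoms, the corrections centre on a median of 0.0 kcal/mol, with four in five between -0.9 kcal/mol and +1.8 kcal/mol; a step of an unknown class can go by its electronic reaction energy alone, give or take 1.8 kcal/mol. Within the class, over 92 counted steps, the correction has its median at +2.1 kcal/mol; +1.8 kcal/mol to +2.5 kcal/mol holds four of five; this step's own correction lies inside that range. On a further step of the class the estimate of the reaction energy with zero-point energy is its electronic reaction energy plus 2.1 kcal/mol, give or take 0.4 kcal/mol (how far that range reaches from its median); a margin here is on the correction alone, not on the reaction energy's own accuracy. This step by the coarser rule: -17.1 kcal/mol unchanged, against -14.8 kcal/mol from the calculation, a gap of 2.3 kcal/mol, outside that rule's margin of 1.8 kcal/mol. With the class known, -17.1 kcal/mol plus 2.1 kcal/mol comes to -15.0 kcal/mol, which leaves 0.2 kcal/mol to the computed -14.8 kcal/mol, inside the class's margin of 0.4 kcal/mol; on this step the class's rule is the closer of the two.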